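Student: How far along its path does the saddle point of this step lie, and does the step go with the rest of its class?

Tutor: Begin at the reactant end of the path, before any bond has started to change. The step, with labels on its reacting atoms, is `C/[N:8]=[C:3](\C)[O:5][c:4]1ccccc1-c1ccoc1>>C[N:8]([C:3](C)=[O:5])[c:4]1ccccc1-c1ccoc1`. As drawn, from left to right, this step is a Chapman rearrangement.

Let us read the left side atom by atom. The reactant `C/[N:8]=[C:3](\C)[O:5][c:4]1ccccc1-c1ccoc1` is an aryl imidate. C3 is its central carbon: it carries a methyl group, a double bond to N8 and a single bond to O5. N8 bears a methyl group of its own. O5 links C3 to C4, and C4 belongs to a benzene ring. One ring carbon next to C4 carries a furan ring, attached through a furan carbon that is not adjacent to the furan oxygen. The other ring carbon next to C4 carries only hydrogen. The benzene ring has six atoms and the furan ring has five. Neither end of the path carries a formal charge.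

Now the right side. The product `C[C:3](=[O:5])[N:8](C)[c:4]1ccccc1-c1ccoc1` is a tertiary amide, an isomer of the reactant: one molecule goes in and one comes out. C3 keeps its methyl group and is now doubly bonded to O5 and singly bonded to N8. N8 now has three carbon neighbours: its methyl group, C3 and C4.

Set the two sides against each other and the changes can be read off. C4-N8 is the new bond. C4-O5 breaks. C3-O5 rises to a double bond, and C3-N8 drops to a single bond. O5 and N8 stay bonded to C3 throughout, so the aryl carbon C4 passes from oxygen to nitrogen. The furan ring, the two methyl groups and the remaining bonds of the benzene ring are the same on both sides as drawn.

That leaves two things to ask: what share of their change the forming and the breaking bond have made at the saddle point, and where that share stands among steps of the same class.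

Counted from the minimum at the reactant end of the path, the energies are electronic, at B3LYP-D3(BJ)/def2-SVP in the gas phase; how far a bond has come is measured by the share made of its change in Wiberg bond order from end to end of the path. The step has a barrier of 40.0 kcal/mol and a reaction energy of -17.9 kcal/mol. The saddle point in numbers: C4-N8 1.82 Å (bond order 0.52) and C4-O5 1.70 Å (bond order 0.58). At the saddle point the two forming and breaking bonds have come 46% of their way on the mean; its class, 111 steps computed alike, has a median of 46%, with eight of ten from 45% to 47%: this step lies at that median. Halved at the median of their reaction energies, -18.7 kcal/mol, these steps show a median of 46% at the saddle points of the more downhill half and of 46% in the other half: within a point of each other: in this class the two halves do not part; this step is of the less downhill half. Taken class by class, 116 classes computed alike: the classes' saddle points lie at a median of 27% in the third with the most downhill median reaction energies (-107.7 kcal/mol to -31.9 kcal/mol), 40% in the middle third, 51% in the third at the uphill end (-6.0 kcal/mol to +37.8 kcal/mol); this step's class, at -18.7 kcal/mol, belongs to the middle third; for related steps textbooks know this direction, the more downhill the earlier the saddle point, as the Hammond postulate. On a next step of this step's class allow for one point to either side of the class's median: eight of ten or more of its steps lie within that.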